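`CC(=O)[C@@H:2](C)[CH2:4][N+:9](C)(C)[O-:1]`

An acetyl group, a methyl group and the hydrogen H2 sit on C2 in the reaction `CC(=O)[C@@H:2](C)[CH2:4][N+:9](C)(C)[O-:1]>>CC(=O)[C:2](C)=[CH2:4].C[N:9](C)[OH:1]`, and C2 is also bonded to C4, a methylene carbon. C4 is bonded in turn to N9, which carries two methyl groups and the oxygen O1. N9 bears a formal positive charge and O1 a formal negative charge, so the reactant `CC(=O)[C@@H:2](C)[CH2:4][N+:9](C)(C)[O-:1]` is neutral overall and holds both formal charges in one molecule. C2 stands directly next to the carbonyl carbon of the acetyl group, and it is a stereocentre as drawn. Nothing else appears in the reaction: one molecule goes in, no added base or acid is drawn, and two molecules come out. So the hydrogen that O1 takes up comes from within the same molecule.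

Setting the two sides against each other gives the bond changes. On the right stands `C[N:9](C)[OH:1]`, in which O1 holds the former H2 and N9 keeps its two methyl groups and O1: H2-O1 forms and C4-N9 breaks. The other product, `[CH2:4]=[C:2](C)C(C)=O`, keeps the acetyl group and the methyl group on C2: H2-C2 breaks, and C2-C4 rises to a double bond. Two bonds break and one forms in the same step. On the product side neither N9 nor O1 bears a formal charge, and C2 has three neighbours, so the stereocentre as drawn is gone. In electron bookkeeping, a lone pair of O1 becomes the H2-O1 bond, the electrons of H2-C2 become the second bond between C2 and C4, and the electrons of C4-N9 stay on N9 as a lone pair. How high is the saddle point that links these two sides?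

No structure was relaxed in a solvent: each number there rests on single points at the gas-phase geometries and is set against the gas phase; energies are electronic, at B3LYP-D3(BJ)/def2-SVP, the barrier counted from the minimum at the reactant end of the path; 0.5 kcal/mol or less counts as about the same. For this elimination, the calculation finds a barrier of 8.5 kcal/mol in the gas phase. With the conductor-like model, acetonitrile raises the barrier by 2.7 kcal/mol; toluene raises it by 1.6 kcal/mol. With SMD, acetonitrile raises the barrier by 1.5 kcal/mol; toluene raises it by 0.7 kcal/mol. For acetonitrile SMD leaves the barrier 1.2 kcal/mol below the conductor-like model's, the larger of the two gaps between the models. The charges are IAO charges. The named atoms as drawn are C2, the carbon bearing the acetyl group; C4, the methylene carbon; N9, the nitrogen; O1, the oxygen on N9; and H2, the hydrogen on C2: H2-O1 forms, H2-C2 and C4-N9 break, and C2-C4 rises to a double bond. Signs aside, the named atoms bear about as much charge at the transition state as at the reactant end of the path. Of every 100 steps computed alike whose named atoms bear about as much charge, signs aside, at the transition state, acetonitrile in the conductor-like model lowers the barrier in 51, leaves it about the same in 33 and raises it in 16: this step is one of the 16 with the higher barrier; in SMD acetonitrile raises this step's barrier.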